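`FC(F)[CH2:5][OH:8].C[C:1](C1CCC1)=[O:7]`

Notes for later. C5 carries O8, the hydrogen H5 and a second hydrogen that stays put, and its neighbour is the carbon with the two fluorines. H8 sits on O8. In the other partner, C1 is double-bonded to O7 and carries a methyl group and a cyclobutyl group. The cyclobutyl group is a ring of four carbons.

Drawn out, the step is `FC(F)[CH2:5][OH:8].C[C:1](C1CCC1)=[O:7]>>FC(F)[CH:5]=[O:8].C[C@H:1](C1CCC1)[OH:7]`. The step drawn here, read from left to right, is an uncatalysed transfer of two hydrogens from an alcohol to a carbonyl group.

Reading the drawing: H5 leaves C5 and H5-C1 forms, while H8 leaves O8 and H8-O7 forms. So H5-C5 and O8-H8 break, C5-O8 rises to a double bond and C1-O7 drops to a single bond.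

From the structures one would expect a single transition state with both hydrogens in flight. The forecaster reasoned that charge separation would be poorly stabilised with no catalyst, metal or solvent at hand. The forecaster argued that the difluoromethyl group next to C5 would make a reluctant hydride donor. It expected the carbonyl carbon C1 to be an unwilling acceptor as well. The forecaster judged the step to be uphill, and it concluded that an uphill step would place the transition state late. It thought the hydride the difficult motion and the proton hop the easy one, so it expected H5-C1 to change before O8-H8.

Conventions for everything below: unless something else is named, an energy here is an electronic energy at B3LYP-D3(BJ)/def2-SVP in the gas phase and a barrier is counted from the complex of the two partners. Likewise, by bond order is meant the Wiberg bond order in the IAO basis, by charge the IAO charge.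

Watch H5 and H8 here: 26% of the way along the stretch of the path in which the bonds change, the electronic energy at B3LYP-D3(BJ)/def2-SVP in the gas phase lies 24.9 kcal/mol above the complex of the two partners; H5-C1 measures 1.59 Å (bond order 0.16), H8-O7 measures 1.38 Å (0.23), H5-C5 measures 1.14 Å (0.76), O8-H8 measures 1.03 Å (0.64).

Where does the transition state lie? 39% of the stretch of the path in which the bonds change lies before the transition state. What do H5-C1, H8-O7, H5-C5 and O8-H8 look like there? 39% of the way along the stretch of the path in which the bonds change, the electronic energy at B3LYP-D3(BJ)/def2-SVP in the gas phase lies 35.0 kcal/mol above the complex of the two partners; H5-C1 measures 1.37 Å (bond order 0.43), H8-O7 measures 1.11 Å (0.54), H5-C5 measures 1.32 Å (0.48), O8-H8 measures 1.30 Å (0.33). The blind forecast that the transition state would be late does not hold: the four forming and breaking bonds have made 54% of their change in bond order at the transition state, on average: by that measure (under 40% early, over 60% late) it is central; where it lies on the way, in per cent of the stretch, is another measure.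

How high is the saddle point? The climb comes out as a 41.2 kcal/mol barrier at ωB97M-V/def2-TZVP//B3LYP-D3(BJ)/def2-SVP in the gas phase, in electronic energy, above the complex of the two partners. Beside it stands a 35.0 kcal/mol barrier at B3LYP-D3(BJ)/def2-SVP in the gas phase, in electronic energy, above the complex of the two partners. The blind forecast of 40.0 kcal/mol for the barrier in electronic energy above the complex of the two partners at B3LYP-D3(BJ)/def2-SVP in the gas phase turned out 5.0 kcal/mol too high. For the shape of the path, the blind forecast that the path would run in one stage holds: the path runs in one stage.

Do the bonds change together or one after the other? Along the path H8-O7 and H5-C1 change together. The blind forecast that H5-C1 would change before O8-H8 along the path is one that the numbers lean against: the bond orders at the transition state put O8-H8 ahead, though not by enough on every measure for a firm call. H5-C5 and H5-C1 are about equally far along at the transition state. H8-O7 and O8-H8 are about equally far along at the transition state.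

Now the bonds H5-C5 and O8-H8: 99% of the way along the stretch of the path in which the bonds change, the electronic energy at B3LYP-D3(BJ)/def2-SVP in the gas phase lies 22.3 kcal/mol above the complex of the two partners; H5-C1 measures 1.11 Å (bond order 0.86), H8-O7 measures 0.97 Å (0.80), H5-C5 measures 1.88 Å (0.07), O8-H8 measures 1.80 Å (0.07).

At 99% of that stretch the path is not yet at its end: the energy there lies 4.1 kcal/mol above the minimum at the product end of the path. The calculation gives a reaction energy of 18.2 kcal/mol at B3LYP-D3(BJ)/def2-SVP in the gas phase, in electronic energy, between the minima at the two ends of the path.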